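`C/[N:6]=[N+:5](\C)[N-:1]c1ccccc1.Cl[C:8]#[CH:3]>>C[N:6]1[N:5](C)[N:1](c2ccccc2)[CH:3]=[C:8]1Cl`

`CCOC(=O)[N-:1]/[N+:5](C)=[N:6]/C.Cl[C:8]#[CH:3]>>CCOC(=O)[N:1]1[N:5](C)[N:6](C)[C:8](Cl)=[CH:3]1`

One class holds both reactions shown: taken from left to right as drawn, either one is a 1,3-dipolar cycloaddition of an azimine to an alkyne.

One group separates the two drawings: N1 bears a phenyl group in the phenyl member and an ethoxycarbonyl group in the ethoxycarbonyl member. On the left-hand side of each reaction stand two molecules. One is the azimine, a chain of three nitrogens, N1, N5 and N6, with a methyl group on N5 and another on N6, a double bond N6-N5, a formal positive charge on N5 and a formal negative charge on N1. The other is the alkyne, with chlorine on C8, hydrogen on C3 and a triple bond C8-C3. On the right-hand side of each reaction stands one molecule, a ring of five atoms running N1, N5, N6, C8, C3 and back to N1, with no formal charge on any atom. Two bonds form, the same in both members: N6-C8 and N1-C3. N6-N5 drops to a single bond, and C8-C3 is drawn double on the right-hand side. No bond is gone outright. On both sides the changed group stands directly on N1, an atom whose bonds change, as one end of N1-C3.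

Right-hand side less left-hand side, taken between the separate, relaxed molecules of the two sides: that is either member's reaction energy; lower means further towards the negative; at 1.0 kcal/mol or less apart, two reaction energies are too close to call; the same structures, those optimised in the gas phase, are used in both media; the reaction energies compared are electronic ones, from the single level B3LYP-D3(BJ)/def2-SVP. In the gas phase the phenyl member shows a reaction energy of -61.5 kcal/mol, the ethoxycarbonyl member one of -69.6 kcal/mol; the ethoxycarbonyl member's reaction energy is the lower of the two, by 8.1 kcal/mol. For the reaction energy in a conductor-like polarizable continuum model of toluene the calculation returns -59.2 kcal/mol for the phenyl member and -65.3 kcal/mol for the ethoxycarbonyl member: a difference of 6.1 kcal/mol, and the ethoxycarbonyl member lies lower. The difference, the ethoxycarbonyl member's reaction energy less the phenyl member's, is itself a reaction energy: that of a formal exchange, the ethoxycarbonyl member's reaction run forwards and the phenyl member's run backwards. As the medium changes, the phenyl member's reaction energy shifts by +2.3 kcal/mol, the ethoxycarbonyl member's by +4.3 kcal/mol; that takes the difference from -8.1 kcal/mol to -6.1 kcal/mol: a change of 2.0 kcal/mol. For 570 pairs from 377 reactions of the class, a reaction energy shifts by 3.7 kcal/mol in the median, a difference by 0.8 kcal/mol (sizes only); eight in ten differences change by 1.7 kcal/mol at most; for the 447 pairs that can be ranked in the gas phase, the ranking in the conductor-like model of toluene is the same in 423, reversed in none and too close to call in 24; this pair was itself counted. On a further pair from this class, the difference in the gas phase is kept as the estimate in the conductor-like model of toluene, with 1.7 kcal/mol either way covering eight cases out of ten; the ranking is kept in 423 of 447 ranked pairs; for a single reaction energy the median shift is 3.7 kcal/mol, two times the difference's 0.8 kcal/mol or more; the 1.7 kcal/mol reflects how the differences scatter, not how accurate the continuum model is. For this pair the rule is off by 2.0 kcal/mol, a miss outside the 1.7 kcal/mol that covers eight pairs in ten; the ranking is the same both times: the ethoxycarbonyl member lies lower in the gas phase and in the conductor-like model of toluene.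

How often such an estimate holds was counted on some computed cases of the class; for further cases it may hold less often.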